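`CC(C)(C)[S@:6](=[O:9])[S:1][CH2:7]c1cc(F)cc(F)c1>>CC(C)(C)[S:6][OH:9].Fc1cc(F)cc([CH:7]=[S:1])c1`

`CC[CH2:7][S:1][S@:6](C(C)(C)C)=[O:9]>>CC[CH:7]=[S:1].CC(C)(C)[S:6][OH:9]`

The two reactions drawn here belong to one class: read from left to right, each is a syn elimination of a thiosulfinate over five centres, giving a thiocarbonyl compound and a sulfenic acid.

What stays the same in both: S6 carries a tert-butyl group, a double-bonded oxygen O9 and the second sulfur, S1. S1 is joined to the carbon C7, and C7 carries the hydrogen H7 along with one further hydrogen that takes no part. The reacting atoms therefore run in a chain: H7 on C7, C7 on S1, S1 on S6, S6 on O9.

The same bonds change in the 3,5-difluorophenyl member and the ethyl member. O9 takes H7 from C7: H7-O9 forms and H7-C7 breaks. S1-S6 breaks as well. C7-S1 rises to a double bond, and S6-O9 drops to a single bond. At the transition state the reacting atoms form a ring of five atoms: H7, O9, S6, S1 and C7.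

The one group that is changed sits on C7, directly on a reacting atom. In the 3,5-difluorophenyl member, C7 bears a phenyl ring with a fluorine on each meta position; in the ethyl member, it bears a two-carbon chain. The bond from C7 to this group is drawn single on both sides, and no bond inside the group forms or breaks.

Each reaction gives two molecules. The sulfenic acid is the same in both: the tert-butyl group on S6, S6 bonded to O9, and O9 bonded to the former H7. The thiocarbonyl compound has S1 double-bonded to C7, which keeps its remaining hydrogen and the changed group.

No lower barrier is named where the two lie within 1.0 kcal/mol; the level and the medium stay the same throughout: B3LYP-D3(BJ)/def2-SVP, in the gas phase; the zero of both barriers is the reactant at its lowest located minimum; both kinds of energy rest on the geometries computed at B3LYP-D3(BJ)/def2-SVP, and the harmonic frequencies are computed there too; to get the zero-point-corrected energy, the harmonic vibrations' zero-point energy is added to the electronic energy.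

For the 3,5-difluorophenyl member the barrier in electronic energy is 14.5 kcal/mol, for the ethyl member it is 17.6 kcal/mol; between the two lies a gap of 3.1 kcal/mol, the 3,5-difluorophenyl member being the lower.

The 3,5-difluorophenyl member comes to a barrier of 11.0 kcal/mol in the zero-point-corrected energy, the ethyl member to one of 14.1 kcal/mol; between the two lies a gap of 3.1 kcal/mol, the 3,5-difluorophenyl member being the lower.

Between electronic energy and the zero-point-corrected energy the two barriers move by -3.5 kcal/mol (the 3,5-difluorophenyl member) and -3.5 kcal/mol (the ethyl member): taken as the ethyl member's barrier less the 3,5-difluorophenyl member's, the gap is +3.1 kcal/mol before the change and after, the same to the tenth.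

Among 79 counted pairs that 61 reactions of the class form, the median size of a barrier's move is 3.5 kcal/mol, that of a gap's move 0.1 kcal/mol; 0.2 kcal/mol or less is the move of eight gaps in ten; among the 40 pairs with a called gap in electronic energy the order is the same in the zero-point-corrected energy for 38, the other way round for none and too close to call for 2; this pair is among those counted.

Turning to a further pair of the class, the gap in the zero-point-corrected energy is estimated as the gap in electronic energy, plus or minus 0.2 kcal/mol in eight cases of ten; a barrier by itself moves by 3.5 kcal/mol in the median, at least twice as far as a gap (0.1 kcal/mol); how true the harmonic treatment is lies outside these numbers.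

With 0.0 kcal/mol, the move of this pair's gap lies within the allowance of 0.2 kcal/mol; the 3,5-difluorophenyl member has the lower barrier in electronic energy and in the zero-point-corrected energy alike: the order holds.

How often such an estimate holds was counted on some computed cases of the class; for further cases it may hold less often.

Oxidised sulfur needs a larger basis than def2-SVP. Outside that comparison, on the same geometries, the more reliable ωB97M-V/def2-TZVP gives electronic barriers of 23.9 kcal/mol for the 3,5-difluorophenyl member and 27.7 kcal/mol for the ethyl member.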